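Look first at what sits on the atoms that will react. The azide `COC(=O)[N:5]=[N+:8]=[N-:4]` is a chain of three nitrogens. N5 carries the methoxycarbonyl group, N8 stands in the middle, and N4 is the bare terminal nitrogen. The alkene `C[C:6](C)=[CH:1]C1CC1` has a double bond, C1-C6, with two unlike ends. C6 carries two methyl groups, while C1 carries one hydrogen and a cyclopropyl ring.

What can these two molecules do? Each end of the nitrogen chain can bond to one end of the double bond, and a ring of five atoms closes. On either route C1-C6 drops to a single bond, and so does N5-N8. The ends can be paired in two ways, so draw both. One pairing puts the methyl-bearing carbon on the terminal nitrogen: `COC(=O)[N:5]=[N+:8]=[N-:4].C[C:6](C)=[CH:1]C1CC1>>COC(=O)[N:5]1[N:8]=[N:4][C:6](C)(C)[C@H:1]1C1CC1`. Here N5-C1 and N4-C6 form. The other puts the methyl-bearing carbon on the substituted nitrogen: `COC(=O)[N:5]=[N+:8]=[N-:4].C[C:6](C)=[CH:1]C1CC1>>COC(=O)[N:5]1[N:8]=[N:4][C@H:1](C2CC2)[C:6]1(C)C`. Here N5-C6 and N4-C1 form. Two bonds form on each path, and the atoms of the ring are the same. Only their sequence around the ring differs, and the two paths take their names from it.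

Which pairing would you pick from the structures alone? Here is what a forecaster thought before any number was known. The forecaster reasoned that the filled orbital of the alkene would reach into the empty orbital of the azide. It argued that one alkene carbon would bond ahead of the other. The forecaster reasoned that attack at C1 would leave a tertiary centre at C6 stabilised by two methyl groups. It reasoned that attack at C6 would leave a secondary centre at C1 stabilised by the cyclopropyl ring. The forecaster judged that C6 would hold the developing positive charge better than C1. The forecaster thought that N4 would be the more electrophilic end of the azide. The leading bond should then be N4-C1, with C6 landing beside N5. The forecaster reasoned that this placing of C6 would count against that path. The forecaster expected that the methyl-bearing carbon at substituted nitrogen path would have the lower barrier.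

Energies are given in electronic energy at ωB97M-V/def2-TZVP//B3LYP-D3(BJ)/def2-SVP in the gas phase and a barrier is counted from the separated molecules, unless something else is named. The blind forecast that the methyl-bearing carbon at substituted nitrogen path would have the lower barrier does not hold: the barrier in electronic energy above the separated molecules at ωB97M-V/def2-TZVP//B3LYP-D3(BJ)/def2-SVP in the gas phase on the methyl-bearing carbon at terminal nitrogen path, 20.4 kcal/mol, and that on the methyl-bearing carbon at substituted nitrogen path, 20.2 kcal/mol, are about the same.

How far apart do those two barriers stand? The barrier in electronic energy above the separated molecules at ωB97M-V/def2-TZVP//B3LYP-D3(BJ)/def2-SVP in the gas phase of the methyl-bearing carbon at substituted nitrogen path and that of the methyl-bearing carbon at terminal nitrogen path lie 0.2 kcal/mol apart, which counts as about the same. Which path do you name, then? The methyl-bearing carbon at substituted nitrogen path and the methyl-bearing carbon at terminal nitrogen path lie too close to name a winner.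

Now walk up to the saddle points themselves. At each of them the reacting atoms form a ring of five atoms. You need two terms before you read them. By bond order is meant the Wiberg bond order in the IAO basis, by charge the IAO charge, at B3LYP-D3(BJ)/def2-SVP.

How far along are the two transition states? The transition state is early in both paths. And the forming bonds, the end nitrogens? The two paths are about the same in the mean share of their change in bond order that the two forming bonds have made, the charge on N5, the charge on N4 and the synchronicity, all at the transition state.

Where, then, can you still look for a contrast? Turn to the two alkene carbons. Keep their partners in mind: on the path with the methyl-bearing carbon at terminal nitrogen, C1 bonds to N5 and C6 bonds to N4, and on the rival path the partners are swapped. Take the charges in that sequence. The calculation places a charge of -0.06 e on C1 at the transition state of the methyl-bearing carbon at terminal nitrogen path beside a charge of 0.03 e on C6. The rival saddle point has a charge of -0.14 e on C1 at the transition state of the methyl-bearing carbon at substituted nitrogen path beside a charge of 0.11 e on C6.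

What waits at the end of each path? The products are `COC(=O)[N:5]1[N:8]=[N:4][C:6](C)(C)[C@H:1]1C1CC1` and `COC(=O)[N:5]1[N:8]=[N:4][C@H:1](C2CC2)[C:6]1(C)C`, two five-membered rings, each with the methoxycarbonyl group on N5. The reaction energy in electronic energy between the separate, relaxed molecules of the two sides at ωB97M-V/def2-TZVP//B3LYP-D3(BJ)/def2-SVP in the gas phase on the methyl-bearing carbon at terminal nitrogen path, -33.8 kcal/mol, and that on the methyl-bearing carbon at substituted nitrogen path, -33.1 kcal/mol, are about the same.

One pair of barriers remains for you to set beside the pair you have already seen. The barrier in electronic energy above the separated molecules at B3LYP-D3(BJ)/def2-SVP in the gas phase on the methyl-bearing carbon at terminal nitrogen path, 12.6 kcal/mol, and that on the methyl-bearing carbon at substituted nitrogen path, 12.7 kcal/mol, are about the same.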